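`C[C:1]#[N+:5][S-:7].N#CC[N:6]=[CH2:4]`

Are C1-C4 and S7-N6 the bonds you have to make, and what has to give way for them? Look at the reaction: `C[C:1]#[N+:5][S-:7].N#CC[N:6]=[CH2:4]>>C[C:1]1=[N:5][S:7][N:6](CC#N)[CH2:4]1`. The step drawn here, read from left to right, is a 1,3-dipolar cycloaddition of a nitrile sulfide to an imine. This way round is one of two ways in which these two partners could add; calculation alone does not settle which way such partners take in an experiment. What are the two partners? On the left stands the nitrile sulfide `C[C:1]#[N+:5][S-:7]`: C1 is triple-bonded to N5, N5 carries a positive formal charge and S7 a negative one. Beside it stands the imine `[CH2:4]=[N:6]CC#N`, with its double bond between N6 and the methylene carbon C4. What do you find on the right? One molecule, `C[C:1]1=[N:5][S:7][N:6](CC#N)[CH2:4]1`, a five-membered ring of C1, N5, S7, N6 and C4 with no formal charge left. Two bonds are new: C1-C4 joins the carbon end of the nitrile sulfide to the methylene carbon, and S7-N6 joins its sulfur to the imine nitrogen. Does anything break outright? No atom parts from another. C1-N5, drawn triple on the left, is drawn double on the right, and C4-N6 drops to a single bond. What sits at the reacting atoms? C1 bears a methyl group, and N6 bears a cyanomethyl group. In this class two molecules become one; the level is B3LYP-D3(BJ)/def2-SVP in the gas phase, for geometries and harmonic frequencies too; for both reaction energies the reactant side's energy is taken off the product side's: a difference between the separate, relaxed molecules of the two sides. A correction of +3.7 kcal/mol leads from this step's reaction energy of -30.1 kcal/mol in electronic energy to -26.4 kcal/mol with zero-point energy. Zero-point energy is what vibrations hold even at absolute zero; where two molecules join, part of their translation and rotation turns into new vibrations, which add to the product side's zero-point energy. For the 22,029 computed steps of whatever class in which two molecules become one, the largest with 28 non-hydrogen atoms, +4.5 kcal/mol is the median correction, and from +3.4 kcal/mol to +5.6 kcal/mol lie four in five; for a step whose class is not counted, that gives: electronic reaction energy plus 4.5 kcal/mol, margin 1.1 kcal/mol. That count is mostly of cycloadditions, though, and a whole class of any kind can lie outside its margin. Within the class, over 69 counted steps, the correction has its median at +3.9 kcal/mol; +3.4 kcal/mol to +4.7 kcal/mol holds four of five; this step's own correction lies inside that range. The finer rule puts the reaction energy with zero-point energy of a further step of the class at its electronic reaction energy plus 3.9 kcal/mol, margin 0.8 kcal/mol, that range's farthest reach from its median; neither margin says how accurate a reaction energy is at this level: each measures the spread of the correction. On this step the coarser rule gives -25.6 kcal/mol against -26.4 kcal/mol computed: 0.8 kcal/mol apart, inside the coarser rule's margin of 1.1 kcal/mol. With the class's median instead, -30.1 kcal/mol plus 3.9 kcal/mol makes -26.2 kcal/mol, 0.2 kcal/mol away from the computed -26.4 kcal/mol, inside the class's margin of 0.8 kcal/mol; of the two the class's rule lands nearer. With the geometries unchanged, a better level, ωB97M-V/def2-TZVP, gives this step an electronic reaction energy of -37.9 kcal/mol.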